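Question: for the addition of `C=C[C:5]#[N+:4][O-:9]` to `[CH2:6]=[C:2](Cl)C=O`, how does the computed barrier depend on the level at which the energy is evaluated?

The bonds change in a ring of five atoms at the saddle point: C5, N4 and O9 from `C=C[C:5]#[N+:4][O-:9]`, C2 and C6 from `O=C[C:2](Cl)=[CH2:6]`. The whole step reads `C=C[C:5]#[N+:4][O-:9].O=C[C:2](Cl)=[CH2:6]>>C=C[C:5]1=[N:4][O:9][CH2:6][C@@:2]1(Cl)C=O`. In the first molecule C5 carries a vinyl group and is triply bonded to N4, which bears a formal positive charge, while O9 bears the negative one. In the second molecule C2 carries the chlorine and the aldehyde group, and C6 is the methylene end of the double bond. Two bonds form: C5-C2 is a new bond between the two carbons, and O9-C6 is a new bond from the oxygen to the methylene carbon. The bond C5-N4 drops to a double bond, and C2-C6 drops to a single bond. The product `C=C[C:5]1=[N:4][O:9][CH2:6][C@@:2]1(Cl)C=O` holds both formal charges cancelled, with C2 now bound to four different neighbours. At the saddle point the aldehyde's carbonyl group is s-trans to the reacting C2-C6 double bond.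

The saddle point and the minima on both sides were optimised at B3LYP-D3(BJ)/def2-SVP in the gas phase; every other level is a single point on those geometries. What is open is this: how high is the barrier at the geometry's own level, what does each of the other levels make of it, and what becomes of the reaction energy?

As for the convention, what follows is electronic energy at B3LYP-D3(BJ)/def2-SVP in the gas phase wherever nothing else is named, with each barrier counted from the separated molecules. At the geometry's own level the addition has a 7.7 kcal/mol barrier in electronic energy above the separated molecules at B3LYP-D3(BJ)/def2-SVP in the gas phase. Next in the order of names stands a 7.6 kcal/mol barrier in electronic energy above the separated molecules at PBE0-D3(BJ)/def2-SVP//B3LYP-D3(BJ)/def2-SVP in the gas phase. With the other basis set, the same saddle point carries an 11.7 kcal/mol barrier in electronic energy above the separated molecules at M06-2X/6-311+G(d,p)//B3LYP-D3(BJ)/def2-SVP in the gas phase. The fourth level assigns it a 12.8 kcal/mol barrier in electronic energy above the separated molecules at ωB97X-D/6-311+G(d,p)//B3LYP-D3(BJ)/def2-SVP in the gas phase.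

Now the reaction energies. Ring closure comes with a -39.4 kcal/mol reaction energy in electronic energy between the separate, relaxed molecules of the two sides at B3LYP-D3(BJ)/def2-SVP in the gas phase. The second level has a -45.6 kcal/mol reaction energy in electronic energy between the separate, relaxed molecules of the two sides at PBE0-D3(BJ)/def2-SVP//B3LYP-D3(BJ)/def2-SVP in the gas phase. The third yields a -44.6 kcal/mol reaction energy in electronic energy between the separate, relaxed molecules of the two sides at M06-2X/6-311+G(d,p)//B3LYP-D3(BJ)/def2-SVP in the gas phase, and the fourth a -42.3 kcal/mol reaction energy in electronic energy between the separate, relaxed molecules of the two sides at ωB97X-D/6-311+G(d,p)//B3LYP-D3(BJ)/def2-SVP in the gas phase.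

The shifts against the geometry's own level come in the same order. In electronic energy in the gas phase, the change from B3LYP-D3(BJ)/def2-SVP to PBE0-D3(BJ)/def2-SVP//B3LYP-D3(BJ)/def2-SVP moves the barrier, counted from the separated molecules, by 0.1 kcal/mol, which counts as about the same. In electronic energy in the gas phase, the change from B3LYP-D3(BJ)/def2-SVP to M06-2X/6-311+G(d,p)//B3LYP-D3(BJ)/def2-SVP raises the barrier, counted from the separated molecules, by 4.0 kcal/mol. In electronic energy in the gas phase, the change from B3LYP-D3(BJ)/def2-SVP to ωB97X-D/6-311+G(d,p)//B3LYP-D3(BJ)/def2-SVP raises the barrier, counted from the separated molecules, by 5.1 kcal/mol.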